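`COC(=O)[c:2]1[n:3][n:7][n:9](-c2ccccc2Cl)[n:1]1`

A methyl ester group sits on C2, and a phenyl ring with chlorine at its ortho position sits on N9. N1 lies between these two substituted atoms and carries no group. N3 and N7 complete the other side of the ring and carry no group either. The ring is five-membered, with one carbon and four nitrogens. The step as drawn is `COC(=O)[c:2]1[n:3][n:7][n:9](-c2ccccc2Cl)[n:1]1>>COC(=O)[C:2]#[N+:1][N-:9]c1ccccc1Cl.[N:3]#[N:7]`.

As drawn, from left to right, this step is a loss of dinitrogen from a 2,5-disubstituted tetrazole to a nitrile imine.

Two bonds break, C2-N3 and N9-N7. The N3-N7 pair leaves as dinitrogen. The drawn product keeps C2, N1 and N9 as an open chain, with a triple bond between C2 and N1, a positive charge on N1 and a negative charge on N9.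

The forecaster reasoned that both breaking bonds belonged to the delocalized system of the ring. It expected the saddle point to pay for that loss ahead of any gain from dinitrogen. The forecaster expected the charge-separated nitrile imine to give the barrier no real relief. The forecaster thought the ester group and the chlorophenyl ring would spread the developing charge and ease the opening a bit. The forecaster judged that the opening would still demand strong heating. For the overall energy, the forecaster reasoned that the strong triple bond of dinitrogen would offset the lost ring and the two broken bonds. It expected the energy of the nitrile imine to leave the reaction on the uphill side.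

Now for numbers: the level is ωB97M-V/def2-TZVP//B3LYP-D3(BJ)/def2-SVP in the gas phase and the energies are given in electronic energy, unless something else is named; a barrier is counted from the reactant at its lowest located minimum. The calculation places the saddle point at a barrier of 42.9 kcal/mol in electronic energy above the reactant at its lowest located minimum at ωB97M-V/def2-TZVP//B3LYP-D3(BJ)/def2-SVP in the gas phase. The blind forecast of 38.0 kcal/mol for the barrier in electronic energy above the reactant at its lowest located minimum at ωB97M-V/def2-TZVP//B3LYP-D3(BJ)/def2-SVP in the gas phase lies 4.9 kcal/mol under the calculated value.

The path has a starting point of its own, and from there the step shows a barrier of 42.9 kcal/mol in electronic energy above the minimum at the reactant end of the path at ωB97M-V/def2-TZVP//B3LYP-D3(BJ)/def2-SVP in the gas phase.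

Next, keep the same geometries and change the method. The barrier in electronic energy above the reactant at its lowest located minimum in the gas phase, always with the saddle point and the minima on both sides as optimised at B3LYP-D3(BJ)/def2-SVP, comes to 32.3 kcal/mol at B3LYP-D3(BJ)/def2-SVP, 43.4 kcal/mol at M06-2X/6-31G(d), 40.8 kcal/mol at PBE0-D3(BJ)/def2-SVP, 42.0 kcal/mol at ωB97X-D/6-311+G(d,p) and 42.9 kcal/mol at ωB97M-V/def2-TZVP. Set against the method that made the geometries, in electronic energy in the gas phase, the change from B3LYP-D3(BJ)/def2-SVP to M06-2X/6-31G(d)//B3LYP-D3(BJ)/def2-SVP raises the barrier, counted from the reactant at its lowest located minimum, by 11.1 kcal/mol. Likewise, in electronic energy in the gas phase, the change from B3LYP-D3(BJ)/def2-SVP to PBE0-D3(BJ)/def2-SVP//B3LYP-D3(BJ)/def2-SVP raises the barrier, counted from the reactant at its lowest located minimum, by 8.5 kcal/mol. The third comparison runs the same way: in electronic energy in the gas phase, the change from B3LYP-D3(BJ)/def2-SVP to ωB97X-D/6-311+G(d,p)//B3LYP-D3(BJ)/def2-SVP raises the barrier, counted from the reactant at its lowest located minimum, by 9.7 kcal/mol.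

Continuum treatments of the surroundings come last. Going from the gas phase to a conductor-like polarizable continuum model of toluene at B3LYP-D3(BJ)/def2-SVP, in electronic energy, raises the barrier, counted from the reactant at its lowest located minimum, by 2.4 kcal/mol. Beside that stands a second model: going from the gas phase to the SMD (solvation model based on density) continuum model of toluene at B3LYP-D3(BJ)/def2-SVP, in electronic energy, raises the barrier, counted from the reactant at its lowest located minimum, by 2.8 kcal/mol. With a polar medium, going from the gas phase to a conductor-like polarizable continuum model of acetonitrile at B3LYP-D3(BJ)/def2-SVP, in electronic energy, raises the barrier, counted from the reactant at its lowest located minimum, by 4.2 kcal/mol. Its companion treatment completes the set: going from the gas phase to the SMD (solvation model based on density) continuum model of acetonitrile at B3LYP-D3(BJ)/def2-SVP, in electronic energy, raises the barrier, counted from the reactant at its lowest located minimum, by 5.3 kcal/mol.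

That leaves where the step leads. The step ends on a 17.4 kcal/mol reaction energy in electronic energy between the minima at the two ends of the path at ωB97M-V/def2-TZVP//B3LYP-D3(BJ)/def2-SVP in the gas phase. It also carries a 12.8 kcal/mol reaction energy in electronic energy between the minima at the two ends of the path at B3LYP-D3(BJ)/def2-SVP in the gas phase. It comes with a 16.4 kcal/mol reaction energy in electronic energy between the separate, relaxed molecules of the two sides at ωB97M-V/def2-TZVP//B3LYP-D3(BJ)/def2-SVP in the gas phase. The blind forecast of 8.0 kcal/mol for the reaction energy in electronic energy between the separate, relaxed molecules of the two sides at ωB97M-V/def2-TZVP//B3LYP-D3(BJ)/def2-SVP in the gas phase lies 8.4 kcal/mol under the calculated value.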